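`C[C:3](C)=[N+:6]=[N-:8].COC(=O)C[C:9]#[C:2]C`

What happens to the barrier of a diazo addition to an alkyne when one group on the alkyne carbon C9 is swapped and everything else stays put?

Start with the reaction as drawn for the (methoxycarbonyl)methyl member: `C[C:3](C)=[N+:6]=[N-:8].COC(=O)C[C:9]#[C:2]C>>COC(=O)C[C:9]1=[C:2](C)[N:8]=[N:6][C:3]1(C)C`. The diazo carbon C3 carries two methyl groups and stays the same throughout. It bonds to C9, while the end nitrogen N8 bonds to C2, so a ring of five atoms closes: C3, N6, N8, C2 and C9. In this member a methylene links C9 to the ester group.

The partner member is drawn as `C[C:3](C)=[N+:6]=[N-:8].C[C:2]#[C:9]C1OCCO1>>C[C:3]1(C)[N:6]=[N:8][C:2](C)=[C:9]1C1OCCO1`. The same two bonds form, C3-C9 and N8-C2, and C2 again carries a methyl group. Now C9 carries the 1,3-dioxolan-2-yl ring, attached through the ring carbon that sits between the two oxygens.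

The swap therefore happens directly on an atom that gains a bond. Three things are open. Does the barrier move, and which way? Do the two new bonds look any different at the saddle point? Does the end of the step shift as well?

Here the level is ωB97M-V/def2-TZVP//B3LYP-D3(BJ)/def2-SVP in the gas phase, energies are told in electronic energy and a barrier is measured from the complex of the two partners, save where something else is named. Turning to the swap itself, from the (methoxycarbonyl)methyl member to the 1,3-dioxolan-2-yl member the barrier in electronic energy above the complex of the two partners at ωB97M-V/def2-TZVP//B3LYP-D3(BJ)/def2-SVP in the gas phase goes down by 3.6 kcal/mol, from 20.4 kcal/mol to 16.8 kcal/mol.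

Now for the saddle point of each member. The swapped group stands on C9. The bond to ask about next is C3-C9, and then N8-C2 on the other alkyne carbon. By bond order is meant the Wiberg bond order in the IAO basis, at B3LYP-D3(BJ)/def2-SVP. Looking at these two bonds in the optimised structures, the two members are about the same in the C3-C9 distance, the N8-C2 distance, the mean share of their change in bond order that the two forming bonds have made and the synchronicity, all at the transition state. As for the position along the path, the transition state is early in both members.

Where does the step end? Each path finishes at its five-membered ring, with the swapped group still on C9. Comparing those two end points, the reaction energy in electronic energy between the minima at the two ends of the path at ωB97M-V/def2-TZVP//B3LYP-D3(BJ)/def2-SVP in the gas phase for the (methoxycarbonyl)methyl member, -54.9 kcal/mol, is higher than that for the 1,3-dioxolan-2-yl member, -57.0 kcal/mol.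

One more look at the barriers remains. Taking the members in turn, there is a barrier for the (methoxycarbonyl)methyl member of 19.1 kcal/mol in electronic energy above the complex of the two partners at B3LYP-D3(BJ)/def2-SVP in the gas phase. Beside it stands a barrier for the 1,3-dioxolan-2-yl member of 15.6 kcal/mol in electronic energy above the complex of the two partners at B3LYP-D3(BJ)/def2-SVP in the gas phase.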